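`CO[C:1]([O:6][CH2:8][C:4](c1ccc(F)cc1)=[CH2:9])=[S:5]`

We start with the ring of six reacting atoms, S5, C1, O6, C8, C4 and C9, and we write the whole reaction on the board: `CO[C:1]([O:6][CH2:8][C:4](c1ccc(F)cc1)=[CH2:9])=[S:5]>>CO[C:1](=[O:6])[S:5][CH2:9][C:4](c1ccc(F)cc1)=[CH2:8]`. Let us walk around that ring. S5 is double-bonded to C1, C1 is joined to O6, O6 to C8, C8 to C4, and C4 is double-bonded to C9. The gap between C9 and S5 closes the ring. Outside it, C1 carries the methoxy group and C4 carries the fluorophenyl ring.

As drawn, from left to right, this step is a concerted [3,3] rearrangement of an O-allylic thiono compound to the S-allylic thiolo compound.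

Reading across the arrow, we see that S5-C9 forms and O6-C8 breaks. C1-O6 rises to a double bond and S5-C1 drops to a single bond. C8-C4 rises to a double bond and C4-C9 drops to a single bond. The calculation finds a chair at the saddle point.

So what do we want to know? How high is that saddle point? How does its height depend on the kind of energy we write beside it? And where does the step end up?

One convention for the board: the level is ωB97M-V/def2-TZVP//B3LYP-D3(BJ)/def2-SVP in the gas phase and the energies are given in electronic energy, unless something else is named; a barrier is counted from the reactant at its lowest located minimum.

We begin from the bare electronic energy, and the calculation gives a 31.3 kcal/mol barrier in electronic energy above the reactant at its lowest located minimum at ωB97M-V/def2-TZVP//B3LYP-D3(BJ)/def2-SVP in the gas phase. Zero-point energy is the first term we bring in, and the saddle point now carries a 29.4 kcal/mol barrier in electronic energy with zero-point energy above the reactant at its lowest located minimum at ωB97M-V/def2-TZVP//B3LYP-D3(BJ)/def2-SVP in the gas phase. We can also write this as a shift: going from electronic energy to electronic energy with zero-point energy at B3LYP-D3(BJ)/def2-SVP in the gas phase lowers the barrier, counted from the reactant at its lowest located minimum, by 1.9 kcal/mol.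

Enthalpy comes next on the board, with a 29.3 kcal/mol barrier in enthalpy above the reactant at its lowest located minimum at ωB97M-V/def2-TZVP//B3LYP-D3(BJ)/def2-SVP in the gas phase. Its shift goes beside it: going from electronic energy to enthalpy at B3LYP-D3(BJ)/def2-SVP in the gas phase lowers the barrier, counted from the reactant at its lowest located minimum, by 2.0 kcal/mol.

Free energy is the next kind we write down, with a 29.7 kcal/mol barrier in free energy (harmonic, 1 atm) above the reactant at its lowest located minimum at ωB97M-V/def2-TZVP//B3LYP-D3(BJ)/def2-SVP in the gas phase. Here too we note the shift: going from electronic energy to free energy (harmonic, 1 atm) at B3LYP-D3(BJ)/def2-SVP in the gas phase lowers the barrier, counted from the reactant at its lowest located minimum, by 1.6 kcal/mol.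

Now the soft vibrations. The treatment after Grimme places each vibration's entropy between that of a harmonic oscillator and that of a free rotor, closer to the rotor the softer the vibration, while zero-point energy and enthalpy stay harmonic. With this treatment we write a 29.7 kcal/mol barrier in free energy (low modes after Grimme, 1 atm) above the reactant at its lowest located minimum at ωB97M-V/def2-TZVP//B3LYP-D3(BJ)/def2-SVP in the gas phase.

The standard state is the remaining entry, and for the harmonic case we have a 29.7 kcal/mol barrier in free energy (harmonic, 1 M) above the reactant at its lowest located minimum at ωB97M-V/def2-TZVP//B3LYP-D3(BJ)/def2-SVP in the gas phase. For the treatment after Grimme we have a 29.7 kcal/mol barrier in free energy (low modes after Grimme, 1 M) above the reactant at its lowest located minimum at ωB97M-V/def2-TZVP//B3LYP-D3(BJ)/def2-SVP in the gas phase.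

Where does the step lead? The path ends with a reaction energy of -12.7 kcal/mol in electronic energy between the minima at the two ends of the path at B3LYP-D3(BJ)/def2-SVP in the gas phase. The calculation also gives a reaction energy of -14.7 kcal/mol in electronic energy between the minima at the two ends of the path at ωB97M-V/def2-TZVP//B3LYP-D3(BJ)/def2-SVP in the gas phase.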